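`CO[C:2](C)=[CH2:6].C[C:4](=[O:10])[O:8][OH:7]>>CO[C@@:2]1(C)[CH2:6][O:7]1.C[C:4]([OH:10])=[O:8]`

`C[C:2](C)=[CH2:6].C[C:4](=[O:10])[O:8][OH:7]>>C[C:2]1(C)[CH2:6][O:7]1.C[C:4]([OH:10])=[O:8]`

As drawn, from left to right, either reaction is an epoxidation of an alkene by a peracid (the Prilezhaev reaction).

One swap on C2 separates the two structures: the methoxy member has a methoxy group there, the methyl member a methyl group. Everything else in the starting drawings is shared. Each alkene has a C6-C2 double bond, with C6 as a methylene end and C2 also bearing a methyl group, so the methyl member's alkene is isobutene and the methoxy member's is an enol ether. The oxidant in both is peracetic acid: C4 carries a methyl group, the carbonyl oxygen O10 and O8, and O8 is bonded to O7, which holds H7.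

Bond changes, for both members: C6-O7 and C2-O7 form, O7-O8 and O7-H7 break, and H7-O10 forms. C6-C2 drops to a single bond. On the acid side, C4-O10 drops to a single bond and O8-C4 rises to a double bond. The changed group sits directly on C2, an atom that gains a bond to O7. Each reaction gives acetic acid and an epoxide, a three-membered ring of two carbons and one oxygen. The methoxy member's epoxide keeps its methoxy group on C2.

Both kinds of energy rest on the geometries computed at B3LYP-D3(BJ)/def2-SVP, and the harmonic frequencies are computed there too; a gap is called only where it is larger than 1.0 kcal/mol; either member's barrier starts from the separated molecules; the barriers are given at B3LYP-D3(BJ)/def2-SVP, in the gas phase, all of them; to get the zero-point-corrected energy, the harmonic vibrations' zero-point energy is added to the electronic energy.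

In electronic energy the barrier is 7.4 kcal/mol for the methoxy member and 10.9 kcal/mol for the methyl member; the methoxy member's is the lower by 3.5 kcal/mol.

In the zero-point-corrected energy the calculation gives 7.4 kcal/mol for the methoxy member and 10.7 kcal/mol for the methyl member, a gap of 3.3 kcal/mol with the methoxy member as the lower.

Between electronic energy and the zero-point-corrected energy the two barriers move by 0.0 kcal/mol (the methoxy member) and -0.2 kcal/mol (the methyl member): the gap (the methyl member's barrier less the methoxy member's) goes from +3.5 kcal/mol to +3.3 kcal/mol and so moves by 0.2 kcal/mol.

Taking the counted pairs of the class together, 551 pairs of 404 reactions, the sizes of the moves have these medians: 0.2 kcal/mol for a barrier, 0.1 kcal/mol for a gap; for eight of ten gaps the move is 0.3 kcal/mol or less; 390 of the pairs have a gap that is called in electronic energy: in the zero-point-corrected energy the order is kept in 380 of these, turned round in none and too close to call in 10; this pair is among those counted.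

Turning to a further pair of the class, the gap in electronic energy stands for the gap in the zero-point-corrected energy, give or take 0.3 kcal/mol in eight cases of ten; the barriers themselves move at least twice as far: 0.2 kcal/mol in the median against 0.1 kcal/mol; how true the harmonic treatment is lies outside these numbers.

This pair's gap moves by 0.2 kcal/mol, within the allowance of 0.3 kcal/mol; and the order stands: the lower barrier is the methoxy member's in electronic energy and in the zero-point-corrected energy.

How often such an estimate holds was counted on some computed cases of the class; for further cases it may hold less often.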